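As drawn, `C=[C:7](C[CH:5]=[C:8](N)N)[CH2:3]O` has C7 as one end of a terminal double bond. C7 also carries the hydroxymethyl carbon C3 and a methylene group that leads on to C5. C5 is joined by a double bond to C8, and C8 bears two amino groups. C3 holds the hydroxyl group.

Which bonds must change to reach `C=[C:7]1C[CH:5]1[C:8](N)(N)[CH2:3]O`? C3-C7 breaks, so the hydroxymethyl group leaves C7. C3-C8 forms, which places that group on the carbon with the two amino groups. C7-C5 forms, and with the methylene carbon between them a three-membered ring closes, while the terminal double bond stays on C7. C8-C5 drops to a single bond.

What shape does the saddle point take? The reacting atoms C3, C7, C5 and C8 form a ring of four atoms there. The saddle point and the minima on both sides of it were optimised at B3LYP-D3(BJ)/def2-SVP in the gas phase.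

How high is the climb, with one carbon-carbon bond given up and two made in the same step? A convention comes before any energy: what follows is electronic energy at B3LYP-D3(BJ)/def2-SVP in the gas phase wherever nothing else is named, with each barrier counted from the minimum at the reactant end of the path. For this migration the optimisation yields a 96.0 kcal/mol barrier in electronic energy above the minimum at the reactant end of the path at B3LYP-D3(BJ)/def2-SVP in the gas phase.

Where does the product end lie? The calculation finds a reaction energy in electronic energy between the minima at the two ends of the path at B3LYP-D3(BJ)/def2-SVP in the gas phase that comes to 31.9 kcal/mol.

What does the number look like when the dispersion term is left away? A single point then has a 97.8 kcal/mol barrier in electronic energy above the minimum at the reactant end of the path at B3LYP/def2-SVP//B3LYP-D3(BJ)/def2-SVP in the gas phase. As for the term itself, at B3LYP-D3(BJ)/def2-SVP, in electronic energy, the D3(BJ) dispersion term lowers the barrier, counted from the minimum at the reactant end of the path, by 1.9 kcal/mol. For the product end, the same single points show a reaction energy in electronic energy between the minima at the two ends of the path at B3LYP/def2-SVP//B3LYP-D3(BJ)/def2-SVP in the gas phase that comes to 32.1 kcal/mol.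

What does the remaining level say of the same step? Its single points return a 99.8 kcal/mol barrier in electronic energy above the minimum at the reactant end of the path at M06-2X/def2-TZVP//B3LYP-D3(BJ)/def2-SVP in the gas phase. The product end comes with a reaction energy in electronic energy between the minima at the two ends of the path at M06-2X/def2-TZVP//B3LYP-D3(BJ)/def2-SVP in the gas phase that comes to 27.2 kcal/mol. How far is this barrier from that of the geometry's own level? Here, set against B3LYP-D3(BJ)/def2-SVP, M06-2X/def2-TZVP//B3LYP-D3(BJ)/def2-SVP raises the barrier, counted from the minimum at the reactant end of the path, by 3.8 kcal/mol, both in electronic energy in the gas phase.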